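Groups at the reacting atoms first, read off `CCC=[C:5]=[O:3].O=[C:6]=[CH:7]Br>>CC/C=[C:5]1\[O:3][C:6](=O)[C@H:7]1Br`. The left-hand ketene, `CCC=[C:5]=[O:3]`, reacts through its carbon-oxygen double bond, C5 and O3. C5 is the central ketene carbon: it has O3 on one side and, on the other, a double bond to a carbon that holds one hydrogen and an ethyl group. The ethyl group therefore sits next to C5, one atom away, and O3 carries no substituent at all. The other ketene, `O=[C:6]=[CH:7]Br`, reacts through its carbon-carbon double bond, C6 and C7. C6 is again a central ketene carbon, and it holds an oxygen of its own that takes part in neither new bond. C7 is the terminal carbon, and it bears a bromine atom and one hydrogen directly. So bromine stands on a reacting atom, while the ethyl group stands one atom off a reacting atom.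

As drawn, from left to right, this step is a [2+2] cycloaddition of two ketenes to a 4-alkylidene beta-lactone (the diketene type).

Two bonds form in this step, and each joins one ketene to the other. C7-C5 forms between the bromine-bearing carbon and the central carbon of the ethyl-bearing ketene. C6-O3 forms between the central carbon of the bromine-bearing ketene and the oxygen of the ethyl-bearing one. No bond breaks outright, but two double bonds change. C7-C6 drops to a single bond. C5-O3 drops to a single bond as well.

The product is `CC/C=[C:5]1\[O:3][C:6](=O)[C@H:7]1Br`. It has a four-membered ring of three carbons and one oxygen. Going round it gives C5, O3, C6, C7 and back to C5. O3 is now the ring oxygen, singly bonded to C5 and to C6. C6 keeps its own oxygen as a carbonyl group. C5 keeps its double bond to the carbon with the ethyl group, and that double bond now stands outside the ring. C7 keeps its bromine and its hydrogen, is bonded to C5 and C6, and is drawn as a stereocentre.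

Energies are electronic, at B3LYP-D3(BJ)/def2-SVP in the gas phase, counted from the complex of the two partners; how far a bond has come means the share made of its change in Wiberg bond order between the path's two ends. 20.5 kcal/mol is the barrier, -29.1 kcal/mol the reaction energy. The saddle point has C7-C5 at 1.79 Å (bond order 0.54) and C6-O3 at 2.51 Å (bond order 0.10). There the two forming bonds have come 32% of their way on the mean; in its class, 251 steps computed alike, the median is 33% and eight of ten lie between 26% and 44%: this step lies inside that span. These steps split at their median reaction energy, -30.8 kcal/mol: the more downhill half has its saddle points at a median of 28%, the other half at 39%: in this class the bonds have come less far at the saddle points of the more downhill steps; this step is of the less downhill half. Taken class by class, 87 classes computed alike: the classes' saddle points lie at a median of 27% in the third with the most downhill median reaction energies (-107.9 kcal/mol to -31.5 kcal/mol), 39% in the middle third, 51% in the third at the uphill end (-9.5 kcal/mol to +39.7 kcal/mol); this step's class, at -30.8 kcal/mol, belongs to the middle third; for related steps textbooks know this direction, the more downhill the earlier the saddle point, as the Hammond postulate. In 97 of every 100 steps of this step's class the bond that stands in C7-C5's place is further along at the saddle point than the one in C6-O3's, in 0 the other way round; in 3 the two are level or no call can be made; in this step C7-C5 is the further along. On a next step of this step's class allow for 11 points to either side of the class's median: eight of ten or more of its steps lie within that; less far the more downhill that next step is.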